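I start with the ring where the bonds change, and the drawing has to come with it: `FC(F)(F)[C:7]([CH:3]=[CH2:6])=[CH2:8].CCC(=O)[C:4](C)=[CH2:5]>>CCC(=O)[C@@:4]1(C)[CH2:6][CH:3]=[C:7](C(F)(F)F)[CH2:8][CH2:5]1`. At the saddle point the reacting atoms form a ring of six atoms: C6, C3, C7, C8, C5 and C4. The step drawn here, read from left to right, is a Diels-Alder reaction. I read the changes off the two sides. Two bonds form, C6-C4 and C8-C5. C3-C7 rises to a double bond. C6-C3 drops to a single bond. C7-C8 drops to a single bond. C4-C5 drops to a single bond as well. The trifluoromethyl group stands on C7. C4 carries the methyl group and the propanoyl group. The transition state is endo, with the propanoyl carbonyl group s-cis to the reacting C4-C5 double bond.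

Now I fix the structures. The saddle point and the minima on both sides were optimised at B3LYP-D3(BJ)/def2-SVP, and I keep them. Every other level is a single point on those structures. Two questions are open. How high is the barrier at each level? How far does each value stand from the value at the level of the structures?

I begin at home. What follows is electronic energy at B3LYP-D3(BJ)/def2-SVP in the gas phase, with each barrier counted from the separated molecules, wherever nothing else is named. The calculation gives a 9.2 kcal/mol barrier at B3LYP-D3(BJ)/def2-SVP in the gas phase, in electronic energy, above the separated molecules. For the whole step I note a -46.9 kcal/mol reaction energy at B3LYP-D3(BJ)/def2-SVP in the gas phase, in electronic energy, between the separate, relaxed molecules of the two sides.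

Next I change the basis set and keep the functional. Here I get a 9.1 kcal/mol barrier at B3LYP-D3(BJ)/6-31G(d)//B3LYP-D3(BJ)/def2-SVP in the gas phase, in electronic energy, above the separated molecules. The step as a whole comes to a -46.4 kcal/mol reaction energy at B3LYP-D3(BJ)/6-31G(d)//B3LYP-D3(BJ)/def2-SVP in the gas phase, in electronic energy, between the separate, relaxed molecules of the two sides. With B3LYP-D3(BJ)/def2-SVP as the reference, B3LYP-D3(BJ)/6-31G(d)//B3LYP-D3(BJ)/def2-SVP moves the barrier, counted from the separated molecules, by no more than 0.1 kcal/mol, in electronic energy in the gas phase: the two values count as about the same.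

Two levels remain. Each has another functional and another basis set, so I take them one at a time. The first of them has a 16.9 kcal/mol barrier at ωB97M-V/def2-TZVP//B3LYP-D3(BJ)/def2-SVP in the gas phase, in electronic energy, above the separated molecules. Its value for the whole step is a -48.3 kcal/mol reaction energy at ωB97M-V/def2-TZVP//B3LYP-D3(BJ)/def2-SVP in the gas phase, in electronic energy, between the separate, relaxed molecules of the two sides. I write down the shift: with B3LYP-D3(BJ)/def2-SVP as the reference, ωB97M-V/def2-TZVP//B3LYP-D3(BJ)/def2-SVP gives a barrier, counted from the separated molecules, that is 7.7 kcal/mol higher, in electronic energy in the gas phase.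

On to the last level. I read a 17.3 kcal/mol barrier at ωB97X-D/def2-TZVP//B3LYP-D3(BJ)/def2-SVP in the gas phase, in electronic energy, above the separated molecules. For the whole step I have a -48.1 kcal/mol reaction energy at ωB97X-D/def2-TZVP//B3LYP-D3(BJ)/def2-SVP in the gas phase, in electronic energy, between the separate, relaxed molecules of the two sides. One entry is left, the shift: with B3LYP-D3(BJ)/def2-SVP as the reference, ωB97X-D/def2-TZVP//B3LYP-D3(BJ)/def2-SVP gives a barrier, counted from the separated molecules, that is 8.1 kcal/mol higher, in electronic energy in the gas phase.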